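`CC(=O)[C:6]1=[C:3](C)[N:4](C)[C:7](=[O:5])[C:10]1=[O:8]>>CC(=O)[C:6](/[C:3](C)=[N:4]/C)=[C:10]=[O:8].[C-:7]#[O+:5]`

`C[C:3]1=[C:6](Br)[C:10](=O)[C:7](=[O:5])[N:4]1C>>C/[C:3]([C:6](Br)=[C:10]=O)=[N:4]\C.[C-:7]#[O+:5]`

One class holds both reactions shown: taken from left to right as drawn, either one is a loss of carbon monoxide from a pyrrole-2,3-dione to an imidoylketene.

Both reactions have one molecule on the left-hand side, built on a five-membered ring of four carbons and one nitrogen, and two molecules on the right-hand side: an open-chain imidoylketene and carbon monoxide. The ring atoms carry the same labels in both members. N4-C7 and C7-C10 break, and with them the ring is gone. C7 stands between N4 and C10 on the left-hand side, bearing O5 through a double bond; on the right-hand side C7 and O5 are the carbon monoxide, and C7-O5 rises to a triple bond. In the imidoylketene, N4-C3 rises to a double bond, C6-C3 drops to a single bond and C10-C6 rises to a double bond. C6 thereby joins the imine unit at C3 to the ketene unit that ends in C10 and its oxygen. The one group that is changed stands on C6: the acetyl group in the acetyl member, the bromo group in the bromo member. On both sides it is bonded to C6, an atom whose bonds change, and that atom is next to C3 and next to C10, one end of the broken C7-C10 bond.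

Lower means more negative or less positive, and a lower member is named only where the two differ by more than 1.0 kcal/mol; for both members the reaction energy is taken between the separate, relaxed molecules of the two sides, right-hand side less left-hand side; the four numbers rest on the structures optimised in the gas phase; only the medium changes; the reaction energies stay electronic and at B3LYP-D3(BJ)/def2-SVP. In the gas phase the reaction energy of the acetyl member is 45.1 kcal/mol and that of the bromo member 46.4 kcal/mol: the acetyl member is lower in reaction energy by 1.3 kcal/mol. For the reaction energy in a conductor-like polarizable continuum model of acetonitrile the calculation returns 50.0 kcal/mol for the acetyl member and 52.5 kcal/mol for the bromo member: the acetyl member is lower in reaction energy by 2.5 kcal/mol. Run the bromo member's reaction forwards and the acetyl member's backwards, on paper: the energy of that exchange is the bromo member's reaction energy less the acetyl member's. Putting the conductor-like model of acetonitrile in place of the gas phase shifts the acetyl member's reaction energy by +4.9 kcal/mol and the bromo member's by +6.1 kcal/mol; the difference was +1.3 kcal/mol and becomes +2.5 kcal/mol: a change of 1.2 kcal/mol. The count for this class covers 202 pairs built from 139 reactions: a reaction energy shifts by 4.5 kcal/mol in the median, a difference by 0.7 kcal/mol (sizes only); eight in ten differences change by 1.6 kcal/mol at most; a lower member is named in the gas phase in 150 pairs; in the conductor-like model of acetonitrile that member stays lower in 135, gives way in none, and the call is too close in 15; this pair is part of that count. Looking ahead to the next pair of this class, take the difference in the conductor-like model of acetonitrile to be its value in the gas phase: within 1.6 kcal/mol of that value eight times out of ten; of the 150 ranked pairs the ranking survives in 135; the 0.7 kcal/mol of a difference compares with 4.5 kcal/mol for a reaction energy on its own: at least double; the 1.6 kcal/mol reflects how the differences scatter, not how accurate the continuum model is. Held against that rule, this pair's difference changes by 1.2 kcal/mol, within the rule's 1.6 kcal/mol; the acetyl member stays the lower member, in the gas phase and in the conductor-like model of acetonitrile.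

How often such an estimate holds was counted on some computed cases of the class; for further cases it may hold less often.

The gas-phase reaction energies are better taken from ωB97M-V/def2-TZVP, which on the same geometries gives +34.0 kcal/mol for the acetyl member and +36.7 kcal/mol for the bromo member.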